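`CC(=O)c1cc[n:7][c:4]([N:8]=[N+:1]=[N-:5])c1`

The bonds to be made and broken lie among N7, C4, N8, N1 and N5 in `CC(=O)c1cc[n:7][c:4]([N:8]=[N+:1]=[N-:5])c1>>CC(=O)c1cc[n:7]2[c:4](c1)[n:8][n:1][n:5]2`. The step drawn here, read from left to right, is an azide-tetrazole ring closure. N7-N5 has to be made, and no bond has to be broken. The reactant is a pyridine ring whose nitrogen, N7, carries no hydrogen and is bonded to two ring carbons, one of them C4. C4 bears the azide chain through N8. N1 is the central nitrogen of that chain, with a formal plus charge, and N5 is its end, with a formal minus charge. An acetyl group stands on a ring carbon, with one ring carbon between it and C4. In the product, the new N7-N5 bond closes a five-membered ring of N7, C4, N8, N1 and N5, and this ring shares N7 and C4 with the pyridine ring. N7 now bears three ring bonds, N5 bears N1 and N7, and the drawing has no formal charges left. C4-N8 gains double-bond character. Both barriers are electronic energies in the gas phase, counted from the reactant at its lowest located minimum, on geometries from B3LYP-D3(BJ)/def2-SVP. From M06-2X/def2-TZVP to ωB97M-V/def2-TZVP this step's barrier goes from 23.6 kcal/mol to 20.1 kcal/mol: by -3.5 kcal/mol. The 430 steps of its class computed alike show -3.4 kcal/mol in the median for that change, eight of ten between -3.6 kcal/mol and -2.9 kcal/mol: this step lies inside that span. The barrier at ωB97M-V/def2-TZVP of a next step computed alike is estimated by its barrier at M06-2X/def2-TZVP with the class's median added, give or take 0.5 kcal/mol: it held in eight of ten or more of these steps. Taken as it is, this step's barrier at M06-2X/def2-TZVP misses the one at ωB97M-V/def2-TZVP by 3.5 kcal/mol; adding the median gives 20.2 kcal/mol and leaves 0.1 kcal/mol: within the allowance. The 430 steps counted include this step.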